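Question: in the step below, which bonds change between which atoms, how far does its barrier depend on the way it is calculated, and what does that say for a next step of its class?

The groups at the reacting atoms can be read off the reaction as drawn, `O=[C:6]=[NH:9].C[C:3](OO)([OH:8])[CH3:1]>>O=[C:6]([NH2:9])[CH3:1].C[C:3](OO)=[O:8]`. Steps of two public data sets, computed anew, with the same pattern of forming, breaking and order-changing bonds between the same elements make up its class.

The left-hand molecule is isocyanic acid. Its central carbon C6 carries two double bonds, one to an unlabelled oxygen and one to N9, and N9 carries one hydrogen. The right-hand molecule is an open-chain molecule with a saturated carbon, C3, at its centre. C3 carries four groups: the methyl group C1, a second methyl group, a hydroperoxy group and the hydroxyl group made up of O8 and H8. The second methyl group and the hydroperoxy group stay on C3, and none of their bonds is among those that change.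

The methyl group C1 passes from C3 to C6: C3-C1 breaks and C1-C6 forms. The hydrogen H8 passes from O8 to N9: O8-H8 breaks and N9-H8 forms. C3-O8 rises to a double bond, and C6-N9 drops to a single bond. At the saddle point the reacting atoms form a ring of six atoms, running C1, C3, O8, H8, N9, C6 and back to C1.

The products are acetamide and peroxyacetic acid. In acetamide, C6 now carries the methyl group C1, and N9 carries two hydrogens, the former H8 among them. In peroxyacetic acid, C3 now carries O8 as a carbonyl oxygen, beside its methyl and hydroperoxy groups.

Gas phase, electronic energies, barriers from the separated molecules; the geometries come from B3LYP-D3(BJ)/def2-SVP. From M06-2X/def2-TZVP to ωB97M-V/def2-TZVP this step's barrier goes from 64.2 kcal/mol to 64.5 kcal/mol: by +0.3 kcal/mol. The class's own record, 130 steps computed alike: a median move of +0.6 kcal/mol, eight of ten from -0.6 kcal/mol to +1.4 kcal/mol: this step lies inside that span. For a next step of this class computed alike: add the class's median to the barrier at M06-2X/def2-TZVP and allow for 1.2 kcal/mol: in eight of ten or more of these steps the sum lay that near the barrier at ωB97M-V/def2-TZVP. This step's own sum, 64.8 kcal/mol, misses its barrier at ωB97M-V/def2-TZVP by 0.3 kcal/mol: within the allowance; with nothing added the two barriers lie 0.3 kcal/mol apart; this step is one of the 130 steps counted.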